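How far apart do two kinds of calculation place the barrier of the step `COC(=O)C[C:2]#[N+:1][CH-:5][C:4](C#N)=[CH2:6]>>COC(=O)C[C:2]1=[N:1][CH:5]=[C:4](C#N)[CH2:6]1`, does this step go with its class, and what is to be allowed for on a next step of that class?

The bond to be made is C2-C6, and no bond breaks. The step drawn here, read from left to right, is a 1,5-electrocyclisation of a C-vinyl nitrile ylide. The reactant is an open chain with two formal charges: N1 carries the plus charge and C5 the minus charge. C2 is triply bonded to N1 and bears a methylene group leading to the methyl ester. N1 is singly bonded to C5, which bears one hydrogen and is joined to C4. C4 carries the cyano group and is doubly bonded to the methylene end C6. In the same step, C2-N1 drops from a triple to a double bond, C4-C6 drops to a single bond and C5-C4 rises to a double bond. The product is a neutral five-membered ring, with C6 as its methylene and the ester side chain on C2.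

Electronic energies in the gas phase, barriers from the reactant at its lowest located minimum; both levels on geometries from B3LYP-D3(BJ)/def2-SVP. This step's barrier is 12.6 kcal/mol at M06-2X/def2-TZVP and 9.5 kcal/mol at ωB97M-V/def2-TZVP: it moves by -3.1 kcal/mol. The 145 steps of its class computed alike show -3.0 kcal/mol in the median for that change, eight of ten between -3.4 kcal/mol and -2.6 kcal/mol: this step lies inside that span. Take what M06-2X/def2-TZVP gives for the barrier of a next step computed alike, add the class's median, and the result estimates the ωB97M-V/def2-TZVP barrier within an allowance of 0.4 kcal/mol: among the steps counted the allowance covered eight of ten or more. With nothing added this step's barriers at M06-2X/def2-TZVP and at ωB97M-V/def2-TZVP lie 3.1 kcal/mol apart; adding the median gives 9.6 kcal/mol and leaves 0.1 kcal/mol: within the allowance. This step does not belong to the 145 steps counted.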